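Look at the step as drawn, `COC(=O)[N-:4][N+:7](C)=[CH2:5].C[C:2](C)=[CH2:8]>>COC(=O)[N:4]1[N:7](C)[CH2:5][C:2](C)(C)[CH2:8]1`, and start with the groups on the reacting atoms. N4 carries the ester group and a formal negative charge. Its neighbour N7 carries a methyl group and a formal positive charge, and a double bond joins it to the methylene end C5. In the other molecule, C2 carries two methyl groups, and C8 is the methylene end of the double bond.

What has to change? Two new bonds appear, C5-C2 and N4-C8. C5-N7 drops to a single bond, and so does C2-C8. The product carries a five-membered ring of N4, N7, C5, C2 and C8. The step drawn here, read from left to right, is a 1,3-dipolar cycloaddition of an azomethine imine to an alkene.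

The saddle point and the minima on both sides were optimised at B3LYP-D3(BJ)/def2-SVP, and every other level you meet today is a single point on those structures. How high is the barrier at that level? What do the other levels give for this one saddle point? The setting, unless another is named: electronic energy, B3LYP-D3(BJ)/def2-SVP, the gas phase; a barrier is measured from the separated molecules.

The calculation gives a barrier of 8.1 kcal/mol at B3LYP-D3(BJ)/def2-SVP in the gas phase, in electronic energy, above the separated molecules. Two of the other levels share a basis set, so take them as a pair. One of them yields a barrier of 18.1 kcal/mol at B3LYP/6-31G(d)//B3LYP-D3(BJ)/def2-SVP in the gas phase, in electronic energy, above the separated molecules. Its partner yields a barrier of 7.9 kcal/mol at B3LYP-D3(BJ)/6-31G(d)//B3LYP-D3(BJ)/def2-SVP in the gas phase, in electronic energy, above the separated molecules. The remaining two levels share a basis set as well. You read a barrier of 14.4 kcal/mol at ωB97X-D/def2-TZVP//B3LYP-D3(BJ)/def2-SVP in the gas phase, in electronic energy, above the separated molecules for one of them. For the other you read a barrier of 12.9 kcal/mol at ωB97M-V/def2-TZVP//B3LYP-D3(BJ)/def2-SVP in the gas phase, in electronic energy, above the separated molecules.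

Now the reaction energies, in the same order. The geometry's own level has a reaction energy of -43.8 kcal/mol at B3LYP-D3(BJ)/def2-SVP in the gas phase, in electronic energy, between the separate, relaxed molecules of the two sides. The pair opens with a reaction energy of -34.3 kcal/mol at B3LYP/6-31G(d)//B3LYP-D3(BJ)/def2-SVP in the gas phase, in electronic energy, between the separate, relaxed molecules of the two sides. Its second member has a reaction energy of -42.8 kcal/mol at B3LYP-D3(BJ)/6-31G(d)//B3LYP-D3(BJ)/def2-SVP in the gas phase, in electronic energy, between the separate, relaxed molecules of the two sides. The remaining two have a reaction energy of -44.5 kcal/mol at ωB97X-D/def2-TZVP//B3LYP-D3(BJ)/def2-SVP in the gas phase, in electronic energy, between the separate, relaxed molecules of the two sides, and then a reaction energy of -46.1 kcal/mol at ωB97M-V/def2-TZVP//B3LYP-D3(BJ)/def2-SVP in the gas phase, in electronic energy, between the separate, relaxed molecules of the two sides.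

Back to the barrier, with each level set against the geometry's own. How large is the shift for the pair? In electronic energy in the gas phase, the change from B3LYP-D3(BJ)/def2-SVP to B3LYP/6-31G(d)//B3LYP-D3(BJ)/def2-SVP raises the barrier, counted from the separated molecules, by 10.0 kcal/mol. For its partner, in electronic energy in the gas phase, the change from B3LYP-D3(BJ)/def2-SVP to B3LYP-D3(BJ)/6-31G(d)//B3LYP-D3(BJ)/def2-SVP moves the barrier, counted from the separated molecules, by 0.2 kcal/mol, which counts as about the same. And for the remaining two? In electronic energy in the gas phase, the change from B3LYP-D3(BJ)/def2-SVP to ωB97X-D/def2-TZVP//B3LYP-D3(BJ)/def2-SVP raises the barrier, counted from the separated molecules, by 6.3 kcal/mol. Last of all, in electronic energy in the gas phase, the change from B3LYP-D3(BJ)/def2-SVP to ωB97M-V/def2-TZVP//B3LYP-D3(BJ)/def2-SVP raises the barrier, counted from the separated molecules, by 4.8 kcal/mol.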